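Start with what sits on the reacting atoms in `C1CC1[NH+:1](C1CC1)[BH3-:5].C[N:2]=[CH2:7]>>C1CC1[N:1](C1CC1)[BH2:5].C[NH:2][CH3:7]`. N1 carries two cyclopropyl rings and H1, and it is bonded to B5, which holds H5 and two other hydrogens. On the other partner, N2 carries a methyl group, and C7 is the bare methylene end of the carbon-nitrogen double bond.

The step drawn here, read from left to right, is a transfer of two hydrogens from an amine borane to an imine.

From these structures one would expect the two partners to be well matched. The forecaster reasoned that hydride-like H5 should go to the electrophilic carbon end and proton-like H1 to the basic nitrogen end. The forecaster argued that polarised cyclic transfers of this type should have a typical barrier range, and that the amine substitution should push this one toward the middle of it. The two cyclopropyl groups on N1 were expected to hinder the approach of the imine slightly. The small imine should leave its carbon end open. For the overall energy, the forecaster reasoned that giving up the carbon-nitrogen double bond for a new carbon-hydrogen and nitrogen-hydrogen pair should be strongly downhill. It expected donation from the N1 lone pair into boron to largely make up for the bonds lost from the amine borane. A clearly exothermic step was expected.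

What follows is electronic energy at ωB97M-V/def2-TZVP on geometries from B3LYP-D3(BJ)/def2-SVP in the gas phase, with each barrier counted from the separated molecules, wherever nothing else is named. The calculation finds a 13.9 kcal/mol barrier above the separated molecules, in electronic energy at ωB97M-V/def2-TZVP//B3LYP-D3(BJ)/def2-SVP in the gas phase. The blind forecast of 24.0 kcal/mol for the barrier in electronic energy above the separated molecules at ωB97M-V/def2-TZVP//B3LYP-D3(BJ)/def2-SVP in the gas phase turned out 10.1 kcal/mol too high.

Now for the other ways of quoting the same saddle point. Next comes a 12.5 kcal/mol barrier above the separated molecules, in electronic energy with zero-point energy at ωB97M-V/def2-TZVP//B3LYP-D3(BJ)/def2-SVP in the gas phase. Enthalpy gives an 11.7 kcal/mol barrier above the separated molecules, in enthalpy at ωB97M-V/def2-TZVP//B3LYP-D3(BJ)/def2-SVP in the gas phase. The free-energy treatment gives a 25.1 kcal/mol barrier above the separated molecules, in free energy (harmonic, 1 atm) at ωB97M-V/def2-TZVP//B3LYP-D3(BJ)/def2-SVP in the gas phase.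

Grimme's treatment of low modes gives each vibration an entropy between that of a harmonic oscillator and that of a free rotor, nearer the rotor the softer the vibration, while zero-point energy and enthalpy stay harmonic. That treatment gives a 25.3 kcal/mol barrier above the separated molecules, in free energy (low modes after Grimme, 1 atm) at ωB97M-V/def2-TZVP//B3LYP-D3(BJ)/def2-SVP in the gas phase. In the harmonic treatment, switching the standard state gives a 23.2 kcal/mol barrier above the separated molecules, in free energy (harmonic, 1 M) at ωB97M-V/def2-TZVP//B3LYP-D3(BJ)/def2-SVP in the gas phase. Grimme's low modes with that same standard state give a 23.5 kcal/mol barrier above the separated molecules, in free energy (low modes after Grimme, 1 M) at ωB97M-V/def2-TZVP//B3LYP-D3(BJ)/def2-SVP in the gas phase.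

The step then runs on to its products. The path closes with a reaction energy of -22.6 kcal/mol between the minima at the two ends of the path, in electronic energy at ωB97M-V/def2-TZVP//B3LYP-D3(BJ)/def2-SVP in the gas phase. The geometry method gives a reaction energy of -22.6 kcal/mol between the minima at the two ends of the path, in electronic energy at B3LYP-D3(BJ)/def2-SVP in the gas phase. The two sides show a reaction energy of -29.9 kcal/mol between the separate, relaxed molecules of the two sides, in electronic energy at ωB97M-V/def2-TZVP//B3LYP-D3(BJ)/def2-SVP in the gas phase. The blind forecast of -22.0 kcal/mol for the reaction energy in electronic energy between the separate, relaxed molecules of the two sides at ωB97M-V/def2-TZVP//B3LYP-D3(BJ)/def2-SVP in the gas phase turned out 7.9 kcal/mol too high.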